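`O=[C:4]=[CH:3]Cl.C[Si](C)(C)OC[CH:8]=[O:5]`

The bonds at stake run between C3, C4, O5 and C8 in `O=[C:4]=[CH:3]Cl.C[Si](C)(C)OC[CH:8]=[O:5]>>C[Si](C)(C)OC[C@H:8]1[C@@H:3](Cl)[C:4](=O)[O:5]1`. As drawn, from left to right, this step is a [2+2] cycloaddition of a ketene with a carbonyl compound to a beta-lactone.

The ketene is `O=[C:4]=[CH:3]Cl`. Its two cumulated carbons are C3 and C4. C4 carries a doubly bonded oxygen that takes part in none of the bond changes, and a double bond joins it to C3, which carries one chlorine and one hydrogen. The carbonyl compound is the aldehyde `C[Si](C)(C)OC[CH:8]=[O:5]`. Its carbonyl carbon C8 carries one hydrogen and a methylene group. That methylene group is bonded to an ether oxygen, and this oxygen to a silicon bearing three methyl groups. O5 is the carbonyl oxygen on C8. The silyl ether stands one carbon away from C8 and takes part in none of the bond changes either.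

Two bonds form. C3-C8 forms between the chlorine-bearing carbon of the ketene and the aldehyde carbon. C4-O5 forms between the central carbon of the ketene and the aldehyde oxygen. C3-C4 drops to a single bond. C8-O5 drops to a single bond.

The product holds a new ring of four atoms, C3, C4, O5 and C8 in that sequence around it. C4 is now a ring carbonyl carbon, C3 bears chlorine and hydrogen, C8 bears hydrogen and the silyl ether side chain, and C3 and C8 are both drawn as stereocentres with a defined configuration.

Both barriers count from the separated molecules, at B3LYP-D3(BJ)/def2-SVP in the gas phase, with geometries and harmonic frequencies of that level; in this class two molecules meet at the saddle point. The energy that vibrations keep at absolute zero, the zero-point energy, differs between starting point and saddle point: that difference is added. A correction of +1.8 kcal/mol leads from 9.5 kcal/mol in electronic energy to 11.3 kcal/mol with zero-point energy. 380 reactions of the class are counted: their median correction is +1.6 kcal/mol, and four of five run from +1.2 kcal/mol to +1.9 kcal/mol. Among these reactions a correction of +1.6 kcal/mol brought the electronic barrier to the one with zero-point energy, within a margin of 0.4 kcal/mol, in at least four cases in five. This reaction's own sum, 11.1 kcal/mol, misses the computed 11.3 kcal/mol by 0.2 kcal/mol: inside the margin.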